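`C[C:5](=O)[C:7]1(CC#N)[CH:3]=[CH:9][CH:8]=[CH:1]1`

Start at the ring carbon C7. It carries two groups at once: an acetyl group, joined through its carbonyl carbon C5, and a cyanomethyl group. C7 has no hydrogen. Its two neighbours in the five-membered ring, C3 and C1, carry one hydrogen each, and each is one end of a ring double bond, C3 to C9 and C1 to C8. The step as drawn is `C[C:5](=O)[C:7]1(CC#N)[CH:3]=[CH:9][CH:8]=[CH:1]1>>C[C:5](=O)[C@H:3]1[C:7](CC#N)=[CH:1][CH:8]=[CH:9]1`. The step drawn here, read from left to right, is a [1,5]-sigmatropic shift of an acyl group around a cyclopentadiene ring. Set the two sides against each other and the changes can be read off. The C5-C7 bond breaks and the C5-C3 bond forms, so C3 ends up holding both its hydrogen and the acetyl group. The cyanomethyl group stays on C7. In the ring, C7-C1 and C9-C8 rise to double bonds, while C3-C9 and C8-C1 drop to single bonds.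

How high is the climb for this move? And how much does the figure depend on where the count starts and on the level of theory? Before any figure, energies are given in electronic energy at ωB97M-V/def2-TZVP//B3LYP-D3(BJ)/def2-SVP in the gas phase and a barrier is counted from the reactant at its lowest located minimum, unless something else is named. The acetyl shift has a barrier of 22.1 kcal/mol in electronic energy above the reactant at its lowest located minimum at ωB97M-V/def2-TZVP//B3LYP-D3(BJ)/def2-SVP in the gas phase.

From where is that counted? The minimum at the reactant end of the path is a starting point of its own. Counted from there, the step shows a barrier of 22.1 kcal/mol in electronic energy above the minimum at the reactant end of the path at ωB97M-V/def2-TZVP//B3LYP-D3(BJ)/def2-SVP in the gas phase.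

Now the level of theory, with the geometries held fixed. Level after level on the same structures (the saddle point and the minima on both sides, from B3LYP-D3(BJ)/def2-SVP), the barrier in electronic energy above the reactant at its lowest located minimum in the gas phase reads 19.4 kcal/mol at B3LYP-D3(BJ)/def2-SVP, 19.7 kcal/mol at B3LYP-D3(BJ)/def2-TZVP, 20.5 kcal/mol at M06-2X/6-311+G(d,p) and 22.1 kcal/mol at ωB97M-V/def2-TZVP. How far do the changes move the figure from the level that supplied the geometries? For the first comparison, in electronic energy in the gas phase, the change from B3LYP-D3(BJ)/def2-SVP to B3LYP-D3(BJ)/def2-TZVP//B3LYP-D3(BJ)/def2-SVP moves the barrier, counted from the reactant at its lowest located minimum, by 0.3 kcal/mol: the two values count as about the same. For the second comparison, in electronic energy in the gas phase, the change from B3LYP-D3(BJ)/def2-SVP to M06-2X/6-311+G(d,p)//B3LYP-D3(BJ)/def2-SVP raises the barrier, counted from the reactant at its lowest located minimum, by 1.1 kcal/mol.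

Where does the move leave the molecule once the acetyl group sits on C3? The step ends with a -1.7 kcal/mol reaction energy in electronic energy between the minima at the two ends of the path at B3LYP-D3(BJ)/def2-SVP in the gas phase. The path closes on a -1.3 kcal/mol reaction energy in electronic energy between the minima at the two ends of the path at ωB97M-V/def2-TZVP//B3LYP-D3(BJ)/def2-SVP in the gas phase.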